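Which bonds change in the step `C[C:6](C)=[CH:2][N:8]=[C:7]=O>>C[C:6]1(C)[N:8]2[C:7](=O)[CH:2]21`, and what is its barrier in two kinds of calculation?

The steps classed with this one are steps that start from one molecule, taken from a public data set and computed anew; they share one pattern of bonds with it: a carbon-carbon bond forms, a carbon-nitrogen bond forms, a carbon-carbon double bond becomes a single bond and a carbon-nitrogen double bond becomes a single bond. In the steps of one class the same bonds change and the same ones share an atom; the members have at most 9 non-hydrogen atoms.

Two bonds have to be made, C2-C7 and C6-N8. What has to be broken is one bond out of each of two drawn double bonds: C6-C2 drops to a single bond, and N8-C7 drops to a single bond. The reactant is an open-chain vinyl isocyanate. C6 carries two methyl groups and is doubly bonded to C2; C2 carries one hydrogen and is singly bonded to N8; N8 is doubly bonded to C7, the carbon of the isocyanate group, and C7 is doubly bonded to oxygen. The product is a bicycle in which two three-membered rings share the bond between C2 and N8. One ring closes through C6, now a saturated ring carbon bearing two methyl groups; the other closes through C7, now a ring carbonyl carbon. N8 has three ring neighbours and no other substituent, and C2 bears one hydrogen beside its three ring neighbours.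

The geometries come from B3LYP-D3(BJ)/def2-SVP; the barriers, electronic energies in the gas phase, count from the minimum at the reactant end of the path. From M06-2X/def2-TZVP to ωB97M-V/def2-TZVP this step's barrier goes from 68.0 kcal/mol to 65.7 kcal/mol: by -2.3 kcal/mol. That move has a median of -1.3 kcal/mol in its class (91 steps computed alike) and runs from -2.8 kcal/mol to +0.5 kcal/mol in eight of ten: this step lies inside that span. The class moves by -1.3 kcal/mol in the median, by less than its allowance; on a single step the median may help or not; for a next step computed alike expect the barrier at ωB97M-V/def2-TZVP within 1.8 kcal/mol of its barrier at M06-2X/def2-TZVP plus the class's median: eight of ten or more of the counted steps lay inside. For this step the sum of 68.0 kcal/mol and the median is 66.7 kcal/mol; the barrier at ωB97M-V/def2-TZVP is 65.7 kcal/mol, 1.0 kcal/mol away, within the allowance; without the median the distance is 2.3 kcal/mol. This step is itself among the 91 steps counted.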